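Student: In `C=[C:1]=[C:8](C)[C:2](N)(O)[NH2:5]>>C=[C:1](/[C:8](C)=[C:2](/N)O)[NH2:5]`, which has come furthest at the transition state, the new bond from the migrating amino nitrogen to the central allene carbon, or the bond from that nitrogen to the carbon that also bears the hydroxyl group?

Tutor: The reactant `C=[C:1]=[C:8](C)[C:2](N)(O)[NH2:5]` is drawn as an allene whose inner end bears a methyl group and a carbon with two amino groups and a hydroxyl group. In the product `C=[C:1](/[C:8](C)=[C:2](/N)O)[NH2:5]` one amino group sits on the former central allene carbon. C1-N5 forms and C2-N5 breaks, within a ring of four reacting atoms.

In the order reactant end of the path, transition state, product end, the bonds that change have these Wiberg orders (IAO basis, at B3LYP-D3(BJ)/def2-SVP): C1-N5 0.00, 0.56, 1.03; C2-N5 1.01, 0.81, 0.01; C8-C1 1.89, 1.54, 1.12; C2-C8 0.92, 1.00, 1.51.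

On the two bonds of the migrating nitrogen, at the transition state C1-N5, which forms, has gone through 54% of its change in bond order, the most among the bonds that form or break, and C2-N5, which breaks, through 20%, the least.

A synchronicity of 1 would mean that the bonds that form or break (C1-N5 and C2-N5) have all gone through the same share of their change in bond order at the transition state; it is 0.54, and the bonds that only change their order are not counted in it.

The IAO charges on the labelled atoms, at B3LYP-D3(BJ)/def2-SVP, in e, again at the reactant end of the path, the transition state and the product end: C1 0.00, 0.12, 0.12; C8 -0.04, -0.20, -0.19; C2 0.41, 0.42, 0.34; N5 -0.57, -0.39, -0.49.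

N5 is the nitrogen of the amino group that changes its carbon partner, and N5 is more positive at the transition state than at either end of the path: by 0.18 e than at the reactant end, by 0.10 e than at the product end.

C8 is the methyl-bearing carbon that lies between the central allene carbon and the carbon with the hydroxyl group, and on the way to the transition state C8 has become more negative by 0.16 e: the largest such shift among the labelled atoms.

The Wiberg orders of an atom's own changing bonds, summed at the reactant end of the path, then at the transition state, then at the product end: N5 (C1-N5 and C2-N5): 1.01, 1.37, 1.04, with its highest value at the transition state; C8 (C8-C1 and C2-C8): 2.81, 2.54, 2.63, with a value at the transition state that is neither its lowest nor its highest by as much as 0.10.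

Of every 100 labelled nitrogen and oxygen atoms, in the steps computed for this set as this one was, that have two or more changing bonds and are more positive at the transition state than at either end of the path, the sum of these bonds' orders is highest at the transition state, by 0.10 or more against both ends, in 97, neither highest nor lowest by that much in 2, and lowest in 1; N5 is one of the 97 with the highest sum at the transition state.

For the passage of the amino group across the four-membered ring of reacting atoms the calculation gives a 43.2 kcal/mol barrier in electronic energy above the minimum at the reactant end of the path at ωB97M-V/def2-TZVP//B3LYP-D3(BJ)/def2-SVP in the gas phase.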